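`FC(F)(F)c1ccc([C:2](=[O:8])/[CH:6]=[C:3](/C(F)(F)F)[O:4][SiH3:5])cc1`

The bonds to look for are O8-Si5 and O4-Si5, one to be made and one to be broken, and you can find them in the reaction as drawn: `FC(F)(F)c1ccc([C:2](=[O:8])/[CH:6]=[C:3](/C(F)(F)F)[O:4][SiH3:5])cc1>>FC(F)(F)c1ccc(/[C:2]([O:8][SiH3:5])=[CH:6]/[C:3](C(F)(F)F)=[O:4])cc1`.

The step drawn here, read from left to right, is a 1,5-shift of a silyl group between the two oxygens of a silyl enol ether of a 1,3-dicarbonyl compound.

Start on the left, and take the reactant atom by atom. What is C2? It is a ketone carbon: it carries O8 as its carbonyl oxygen, a benzene ring and C6. That benzene ring has a trifluoromethyl group para to C2. Next along the chain, C6 bears one hydrogen and is double-bonded to C3. C3 carries a second trifluoromethyl group and O4, and O4 is the oxygen that bears silicon. What does Si5 have around it? You see three hydrogens and O4. The reacting chain therefore reads O8, C2, C6, C3, O4, with Si5 at the O4 end.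

Now, which bonds change? O8-Si5 forms, on the carbonyl oxygen, and O4-Si5 breaks. What happens in the chain between the two oxygens? C3-O4 rises to a double bond and O8-C2 drops to a single bond. C2-C6 rises to a double bond and C6-C3 drops to a single bond. You will find no change at the bonds to the benzene ring or to either trifluoromethyl group.

What is new in the product? You now have a trifluoromethyl ketone at C3, and C2 bears the benzene ring and O8, the oxygen with the silyl group.

On geometries from B3LYP-D3(BJ)/def2-SVP throughout: electronic energies in the gas phase, with barriers from the reactant at its lowest located minimum.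

8.0 kcal/mol at M06-2X/def2-TZVP, 7.0 kcal/mol at ωB97M-V/def2-TZVP: this step's barrier moves by -1.0 kcal/mol between the two.

That move has a median of -1.3 kcal/mol in its class (96 steps computed alike) and runs from -1.8 kcal/mol to -0.6 kcal/mol in eight of ten: this step lies inside that span.

In eight of ten or more of these steps the class's median, added to the barrier at M06-2X/def2-TZVP, gave the barrier at ωB97M-V/def2-TZVP to within 0.7 kcal/mol: on a next step of the class computed alike allow for that much.

For this step the sum is 6.7 kcal/mol and the barrier at ωB97M-V/def2-TZVP 7.0 kcal/mol: 0.3 kcal/mol apart, within the allowance; with nothing added the two barriers lie 1.0 kcal/mol apart; this step is one of the 96 steps counted.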